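What changes between the two sides of the step below, and where does the step stand within its class? On the left, `Fc1cc(F)cc([C:1]([CH:8]=[C:6]=[O:9])=[O:5])c1` carries a difluorophenyl ring on the carbonyl carbon C1, whose oxygen is O5; C1 is joined through C8, which bears one hydrogen, to the ketene carbon C6 with its oxygen O9. Its partner `C[C:3]#[CH:10]` has a methyl group on the alkyne carbon C3 and a hydrogen on the other alkyne carbon, C10. On the right stands `C[c:3]1[o:5][c:1](-c2cc(F)cc(F)c2)[cH:8][c:6](=[O:9])[cH:10]1`. As drawn, from left to right, this step is a [4+2] cycloaddition of an alpha-oxoketene with an alkyne to a 4H-pyran-4-one. Two bonds are new on the product side. O5-C3 forms between the oxygen of the ketone carbonyl and the methyl-bearing alkyne carbon, and C6-C10 forms between the ketene carbon and the hydrogen-bearing alkyne carbon. These new bonds close a six-membered ring of O5, C1, C8, C6, C10 and C3. The drawing shows no link between two atoms that is gone; what differs in the old links is their bond order. O5-C1 drops to a single bond, C8-C6 drops to a single bond, and C1-C8 rises to a double bond. C3-C10, a triple bond on the left, is a double bond on the right. In the product, O5 has C1 and C3 as its ring neighbours, with the difluorophenyl ring on C1 and the methyl group on C3. C6 lies between C8 and C10, each with its one hydrogen, and carries O9 as the ring carbonyl. All energies are electronic energies in the gas phase; reaction energies are differences between the separate, relaxed molecules of the two sides; one set of geometries, optimised at B3LYP-D3(BJ)/def2-SVP, serves both levels. From B3LYP-D3(BJ)/def2-SVP to B3LYP-D3(BJ)/def2-TZVP this step's reaction energy goes from -63.7 kcal/mol to -56.5 kcal/mol; the shift is +7.2 kcal/mol. Within the class, over 277 counted steps, the shift has a median of +7.7 kcal/mol, eight of ten from +7.0 kcal/mol to +8.8 kcal/mol; this step, one of those counted, lies inside that span. For a further step in this class, the class's rule gives its reaction energy at B3LYP-D3(BJ)/def2-TZVP as the one at B3LYP-D3(BJ)/def2-SVP plus 7.7 kcal/mol; the margin is 1.1 kcal/mol (how far the span above reaches from its median); that margin is on the change of level alone. This step by the rule: -63.7 kcal/mol plus 7.7 kcal/mol comes to -56.0 kcal/mol; the value computed at B3LYP-D3(BJ)/def2-TZVP is -56.5 kcal/mol, 0.5 kcal/mol away, inside the margin.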